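`C[C:5]1=[N+:2]([O-:7])CCC1.FC(F)(F)[N:8]=[CH2:9]`

The bonds to be made are C5-N8 and O7-C9, in the reaction `C[C:5]1=[N+:2]([O-:7])CCC1.FC(F)(F)[N:8]=[CH2:9]>>C[C@@:5]12CCC[N:2]1[O:7][CH2:9][N:8]2C(F)(F)F`. No bond has to be broken outright as drawn: C5-N2 drops to a single bond, and N8-C9 drops to a single bond. As drawn, from left to right, this step is a 1,3-dipolar cycloaddition of a nitrone to an imine.

The nitrone is `C[C:5]1=[N+:2]([O-:7])CCC1`, and it carries a ring of five atoms. C5 is the ring carbon with the methyl group on it. N2 holds the positive formal charge and O7 the negative one. C5 and O7 are both joined to N2, so these two atoms are the ends of the nitrone. The imine is `[CH2:9]=[N:8]C(F)(F)F`, with the trifluoromethyl group on N8 and a methylene end at C9. In the product `C[C@@:5]12CCC[N:2]1[O:7][CH2:9][N:8]2C(F)(F)F`, C5 and N2 are shared by two rings. C9 stands between O7 and N8, and C5 stands between N2 and N8 with its methyl group. N2 keeps its bond to O7, and N8 keeps its trifluoromethyl group.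

To follow the step along its path, the numbers need their terms. Energies are given in electronic energy at B3LYP-D3(BJ)/def2-SVP in the gas phase, unless something else is named, and a barrier is counted from the complex of the two partners. By bond order is meant the Wiberg bond order in the IAO basis, by charge the IAO charge.

The atoms to watch are C5 and N8 on one side, O7 and C9 on the other. In the calculation, at 2% of the stretch of the path in which the bonds change the electronic energy at B3LYP-D3(BJ)/def2-SVP in the gas phase is 3.5 kcal/mol above the complex of the two partners, with C5-N8 at 2.83 Å (bond order 0.04), O7-C9 at 2.30 Å (0.15).

The path has a single stage. How high is the saddle point on this path, whose transition state is exo? The step has a barrier of 13.4 kcal/mol in electronic energy above the complex of the two partners at B3LYP-D3(BJ)/def2-SVP in the gas phase. Beside it stands a barrier of 11.6 kcal/mol in electronic energy above the complex of the two partners at ωB97M-V/def2-TZVP//B3LYP-D3(BJ)/def2-SVP in the gas phase.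

Where on the path does the transition state lie? The transition state comes at 51% of the stretch of the path in which the bonds change.

And how far have the forming bonds changed there? The two forming bonds have made 44% of their change in bond order at the transition state, on average: by that measure (under 40% early, over 60% late) it is central; where it lies on the way, in per cent of the stretch, is another measure.

Which of the two new bonds has come further at that point? At the transition state, C5-N8 is less advanced than O7-C9.

Beyond the transition state, the pair to read is again C5-N8 and O7-C9. On the computed path, at 74% of the stretch of the path in which the bonds change the electronic energy at B3LYP-D3(BJ)/def2-SVP in the gas phase is 9.2 kcal/mol above the complex of the two partners, with C5-N8 at 2.00 Å (bond order 0.53), O7-C9 at 1.50 Å (0.85).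

At 74% of that stretch the path is not yet at its end: the energy there lies 18.8 kcal/mol above the minimum at the product end of the path. The calculation gives a reaction energy in electronic energy between the minima at the two ends of the path at B3LYP-D3(BJ)/def2-SVP in the gas phase that comes to -9.6 kcal/mol.

Do the two new bonds change together or one after the other? Along the path C5-N8 lags behind O7-C9.

At what point of the stretch does each new bond stand at the middle of its change? O7-C9 reaches half of its change at 43% of the stretch of the path in which the bonds change, and C5-N8 reaches half of its change at 69% of that stretch.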